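On seeing `C=C1C[C:8]1(N)[C:3]#[N:4]` drawn beside `[C-:3]#[N+:4][C:8]1(N)CC1=C`, the forecaster thought of a cyano group that swings round as one unit. In the drawn structures the cyano carbon C3 is bonded to the ring carbon C8, and in the product it is the nitrogen N4 that is bonded there. C8-C3 breaks and C8-N4 forms, and nothing else in the skeleton is redrawn. C8 is a member of a three-membered carbon ring. It carries an amino group, and one of its ring neighbours carries a methylene group outside the ring.

The forecaster pictured a triangular arrangement in which C8 would be partly bonded to both ends of the migrating group at once. It reasoned that the migrating group would take on negative charge while C8 would become somewhat cation-like. The forecaster argued that the amino group should steady positive charge on C8 through its lone pair, and that the small ring with its neighbouring alkene should help as well, but it was mistaken about the ring itself, since a three-membered ring destabilises positive charge on one of its own carbons. The forecaster concluded that the barrier should come down from what a plain alkyl nitrile would need. For the geometry, both changing bonds were expected to be stretched, with the group lying roughly side-on to C8. The forecaster reasoned that the distance from C8 to the carbon end should be the shorter one since it judged that end the better bonding partner. For the position of the transition state, the forecaster thought that the bridged geometry should outweigh the poorer stability it assumed for the product.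

Now to the calculation, beginning with the geometry. The starting nitrile has C8-C3 at 1.46 Å at the reactant end of the path, and the finished isonitrile has C8-N4 at 1.42 Å at the product end of the path. Between them the path runs in one stage, and the saddle point, where C8, C3 and N4 form a ring of three atoms, carries a single imaginary frequency of 367i cm-1. In the optimised saddle point the new contact appears as C8-N4 at 1.95 Å at the transition state. On that distance, the forecast of 1.95 Å for C8-N4 is exactly the calculated value and counts as a hit. The old contact is found as C8-C3 at 1.86 Å. The forecast of 1.85 Å for C8-C3 is 0.01 Å shorter than the calculated value and counts as a hit.

The motion along the imaginary mode can be split between these two stretches: of the stretching of the two forming and breaking bonds in the imaginary mode, C8-N4 makes up 59%, and of the stretching of the two forming and breaking bonds in the imaginary mode, C8-C3 makes up 41%.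

How far have the bonds come at that point? A word on terms is needed here: by bond order is meant the Wiberg bond order in the IAO basis, by charge the IAO charge, at B3LYP-D3(BJ)/def2-SVP. The analysis shows C8-N4 with a bond order of 0.33 at the transition state and C8-C3 with a bond order of 0.46. In terms of progress, C8-N4 has made 32% of its change in bond order, while C8-C3 has made 57% of its change in bond order. Over the pair, the two forming and breaking bonds have made 44% of their change in bond order on average. As for where the saddle point lies along the path, the blind forecast that the transition state would be central holds: this is a central transition state.

The charges can be followed atom by atom. The ring carbon goes from a charge of 0.07 e on C8 at the reactant end of the path to a charge of 0.21 e on C8 at the transition state. The cyano carbon goes from a charge of 0.10 e on C3 at the reactant end of the path to a charge of -0.15 e on C3 at the transition state. The nitrogen has a charge of -0.24 e on N4 at the reactant end of the path and a charge of -0.24 e on N4 at the transition state.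

What remains is the cost in energy, and for that a convention has to be fixed: energies are given in electronic energy at ωB97M-V/def2-TZVP//B3LYP-D3(BJ)/def2-SVP in the gas phase, unless something else is named, and a barrier is counted from the minimum at the reactant end of the path. From nitrile to isonitrile the computed balance is an 18.9 kcal/mol reaction energy in electronic energy between the minima at the two ends of the path at ωB97M-V/def2-TZVP//B3LYP-D3(BJ)/def2-SVP in the gas phase. To reach the three-atom ring of the saddle point, the molecule faces a 53.3 kcal/mol barrier in electronic energy above the minimum at the reactant end of the path at ωB97M-V/def2-TZVP//B3LYP-D3(BJ)/def2-SVP in the gas phase. Set against this number, the blind forecast of 38.0 kcal/mol for the barrier in electronic energy above the minimum at the reactant end of the path at ωB97M-V/def2-TZVP//B3LYP-D3(BJ)/def2-SVP in the gas phase lies 15.3 kcal/mol under the calculated value.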